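Exam question: which bonds change, in what sequence and over what barrier, when `CCC=C=O` and `CC(C)=C=O` join to give `CC/C=C1\OC(=O)C1(C)C`?

Answer. Start from the drawings. In `CCC=[C:2]=[O:6]`, C2 is the central carbon of the ketene: it is double bonded to O6 on one side and, on the other, to a carbon that carries an ethyl group and one hydrogen. In `C[C:5](C)=[C:7]=O`, C5 is the terminal carbon and carries two methyl groups, and C7 is the central carbon, double bonded to C5 and to an oxygen that bears no label. Neither C2 nor C7 carries a substituent of its own; each stands between two double bonds.

The drawn product holds a four-membered ring. Going round it, C2 is joined to O6, O6 to C7, C7 to C5 and C5 back to C2. C5 keeps both methyl groups. C7 keeps its unlabelled oxygen as a carbonyl group outside the ring. C2 keeps its double bond to the ethyl-bearing carbon, which now stands outside the ring as an alkylidene group. Two bonds form, C5-C2 and C7-O6. C5-C7 drops to a single bond, and C2-O6 drops to a single bond.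

As drawn, from left to right, this step is a [2+2] cycloaddition of two ketenes to a 4-alkylidene beta-lactone (the diketene type).

From the structures alone, a forecaster argued as follows. The forecaster reasoned that the two methyl groups would make C5 electron rich and that the central carbon C2 would be electrophilic. It expected C5 to attack C2 first, with O6 swinging in to close onto C7 only afterwards. The forecaster concluded that the path would have one barrier and a distinctly two-stage character. It judged that one bond would be largely made at the saddle point and that the other would be barely begun. The transition state would then be central in overall terms. The forecaster reasoned that the new ring and the two methyl groups at C5 would push the barrier up and that the nucleophilic push of C5 would lower it somewhat.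

The path comes next, and two conventions go with it. Barriers are counted from the complex of the two partners; unless something else is named they are given in electronic energy, in the gas phase, at B3LYP-D3(BJ)/def2-SVP. By bond order is meant the Wiberg bond order in the IAO basis, by charge the IAO charge.

The place to look at is the pair of gaps across which the ring will close, C5 to C2 and C7 to O6. In the calculation, at 1% of the stretch of the path in which the bonds change the electronic energy at B3LYP-D3(BJ)/def2-SVP in the gas phase is 8.1 kcal/mol above the complex of the two partners, with C5-C2 at 2.47 Å (bond order 0.09), C7-O6 at 2.83 Å (0.02).

Where does the transition state lie on this stretch? The transition state comes at 43% of the stretch of the path in which the bonds change. Look at the same two contacts at the saddle point. At 43% of the stretch of the path in which the bonds change the electronic energy at B3LYP-D3(BJ)/def2-SVP in the gas phase is 19.8 kcal/mol above the complex of the two partners, with C5-C2 at 1.67 Å (bond order 0.69), C7-O6 at 2.45 Å (0.13).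

How high is the climb to that point? The calculation gives this saddle point a 19.8 kcal/mol barrier in electronic energy above the complex of the two partners at B3LYP-D3(BJ)/def2-SVP in the gas phase. Beside it stands a 19.5 kcal/mol barrier in electronic energy above the complex of the two partners at ωB97M-V/def2-TZVP//B3LYP-D3(BJ)/def2-SVP in the gas phase. The blind forecast of 26.0 kcal/mol for the barrier in electronic energy above the complex of the two partners at B3LYP-D3(BJ)/def2-SVP in the gas phase lies 6.2 kcal/mol over the calculated value. As to its position, the blind forecast that the transition state would be central holds: judged by how far the bond changes have come, the transition state is central.

Do the bonds change together or one after the other? C5-C2 reaches half of its change at 32% of the stretch of the path in which the bonds change, and C7-O6 reaches half of its change at 71% of that stretch. At the transition state, C7-O6 is less advanced than C5-C2. On the sequence, the blind forecast that C5-C2 would change before C7-O6 along the path holds: along the path C7-O6 lags behind C5-C2.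

And the shape of the path? The forecast that the path would run in two stages does not hold: the path has a single stage.

The last thing to look at is the same pair of distances toward the close of the stretch. At 98% of the stretch of the path in which the bonds change the electronic energy at B3LYP-D3(BJ)/def2-SVP in the gas phase is 11.0 kcal/mol below the complex of the two partners, with C5-C2 at 1.51 Å (bond order 0.94), C7-O6 at 1.44 Å (0.91). The point at 98% of that stretch is not the path's end: its energy stands 18.0 kcal/mol above the minimum at the product end of the path. The calculation gives a reaction energy of -29.0 kcal/mol in electronic energy between the minima at the two ends of the path at B3LYP-D3(BJ)/def2-SVP in the gas phase.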